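`C/[CH:6]=[CH:1]/[CH:3]=[CH2:8].COC(OC)[CH:9]=[O:2]`

What does replacing the dimethoxymethyl group on C9 by a 2-chlorophenyl group do to the barrier and the transition state of this ring closure?

The dimethoxymethyl member is drawn as `C/[CH:6]=[CH:1]/[CH:3]=[CH2:8].COC(OC)[CH:9]=[O:2]>>COC(OC)[C@H:9]1[C@H:6](C)[CH:1]=[CH:3][CH2:8][O:2]1`. The diene `[CH2:8]=[CH:3]/[CH:1]=[CH:6]/C` carries a methyl group on its terminal carbon C6 and ends in a methylene carbon, C8. The aldehyde `COC([CH:9]=[O:2])OC` has O2 doubly bonded to C9, and C9 carries the dimethoxymethyl group. In the other member the aldehyde is `[O:2]=[CH:9]c1ccccc1Cl`, with the 2-chlorophenyl group on C9. The varied group therefore sits directly on an atom that gains a bond. The bonds C6-C9 and C8-O2 form, C9-O2 drops to a single bond, C6-C1 and C3-C8 drop to single bonds, and C1-C3 rises to a double bond. The product `COC(OC)[C@@H]1OCC=C[C@H]1C` has a six-membered ring.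

The forecaster reasoned that the aryl ring would conjugate with the carbonyl and that ring and chlorine would draw electron density from it. It reasoned that this would make the carbonyl readier to engage the diene. Conjugation should also stabilise the partial charge developing at C9. The saturated dimethoxymethyl group should offer no such conjugation. Its branched shape should also hinder the approach of the diene. The forecaster concluded that the 2-chlorophenyl member would have the lower barrier, and it expected the dimethoxymethyl member to lie above it by a definite gap.

Unless something else is named, an energy here is an electronic energy at ωB97M-V/def2-TZVP on geometries from B3LYP-D3(BJ)/def2-SVP in the gas phase and a barrier is counted from the separated molecules. As to the order of the two members, the blind forecast that the 2-chlorophenyl member would have the lower barrier does not hold: the barrier in electronic energy above the separated molecules at ωB97M-V/def2-TZVP//B3LYP-D3(BJ)/def2-SVP in the gas phase for the 2-chlorophenyl member, 26.7 kcal/mol, is higher than that for the dimethoxymethyl member, 24.6 kcal/mol. The blind forecast of 2.5 kcal/mol for the gap by which the 2-chlorophenyl member would lie below the other, both barriers taken in electronic energy above the separated molecules at ωB97M-V/def2-TZVP//B3LYP-D3(BJ)/def2-SVP in the gas phase, came out 4.6 kcal/mol too large. In the calculation, the barrier in electronic energy above the separated molecules at ωB97M-V/def2-TZVP//B3LYP-D3(BJ)/def2-SVP in the gas phase of the dimethoxymethyl member lies 2.1 kcal/mol below that of the 2-chlorophenyl member. Beside these barriers, the barrier in electronic energy above the separated molecules at B3LYP-D3(BJ)/def2-SVP in the gas phase for the dimethoxymethyl member, 17.4 kcal/mol, is lower than that for the 2-chlorophenyl member, 20.8 kcal/mol. Where the step ends, the reaction energy in electronic energy between the separate, relaxed molecules of the two sides at ωB97M-V/def2-TZVP//B3LYP-D3(BJ)/def2-SVP in the gas phase for the 2-chlorophenyl member, -24.7 kcal/mol, is higher than that for the dimethoxymethyl member, -28.7 kcal/mol.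

Now the two transition states. In both members the reacting atoms form a ring of six atoms, on the exo path. The bond orders are of Wiberg's kind, in the IAO basis, at B3LYP-D3(BJ)/def2-SVP. Across the pair, the two members are about the same in the mean share of their change in bond order that the two forming bonds have made and the synchronicity, all at the transition state. In position along the path, the transition state is central in both members.

The varied group stands on C9. The bond to look at next is C6-C9, the one that C9 makes to the diene. C6-C9 at the transition state of the dimethoxymethyl member, 2.10 Å, is shorter than that bond at the transition state of the 2-chlorophenyl member, 2.17 Å. The bond that O2 makes to the diene is C8-O2, and here C8-O2 at the transition state of the 2-chlorophenyl member, 1.90 Å, is shorter than that bond at the transition state of the dimethoxymethyl member, 2.00 Å. Taken bond against bond, at the transition state of the 2-chlorophenyl member, C8-O2 and C6-C9 are about equally far along.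

Which of these two distances goes with the lower barrier in this pair?

In this pair the lower barrier in electronic energy above the separated molecules at ωB97M-V/def2-TZVP//B3LYP-D3(BJ)/def2-SVP in the gas phase goes with the longer C8-O2 distance at the transition state.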